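In `O=[N+]([O-])/[CH:7]=[CH:8]/[O:3][CH2:1][C:2]#[CH:4]>>O=[N+]([O-])[C@@H:7]([CH:4]=[C:2]=[CH2:1])[CH:8]=[O:3]`, C7-C4 has to be made and O3-C1 has to be broken. The step drawn here, read from left to right, is a propargyl Claisen-type [3,3]-sigmatropic rearrangement to an allene. The reactant is an open-chain ether: O3 joins the propargylic carbon C1 to the vinyl carbon C8. C8 carries one hydrogen and is double-bonded to C7, and C7 carries one hydrogen and the nitro group. On the other arm, C1 is a methylene carbon bonded to C2, and C2 is triply bonded to the terminal carbon C4, which has one hydrogen. The product is an open-chain aldehyde with an allene chain. Its C7 is a stereocentre bearing hydrogen, the nitro group, the formyl carbon C8 and the allene end C4. C8-O3 rises to a double bond, C7-C8 drops to a single bond, C1-C2 rises to a double bond, and C2-C4 drops to a double bond. Electronic energies in the gas phase are used throughout; a reaction energy is the difference between the reactant and the product, each at its lowest located minimum; the geometries come from B3LYP-D3(BJ)/def2-SVP and stay the same at both levels. This step's reaction energy reads -14.0 kcal/mol at M06-2X/def2-TZVP and -17.5 kcal/mol at ωB97M-V/def2-TZVP; the shift is -3.5 kcal/mol. Within the class, over 197 counted steps, the same change of level shifts the reaction energy by -3.1 kcal/mol in the median, by -3.8 kcal/mol to -2.7 kcal/mol in eight of ten; this step, one of those counted, lies inside that span. Given a further step of the class, the reaction energy at ωB97M-V/def2-TZVP is estimated as the one at M06-2X/def2-TZVP less 3.1 kcal/mol, allowing 0.7 kcal/mol, as far as that span reaches from the median; it is the shift's spread that the margin measures: how near either level comes to the true value is another matter. Worked on this step, -14.0 kcal/mol less 3.1 kcal/mol makes -17.1 kcal/mol, against -17.5 kcal/mol at ωB97M-V/def2-TZVP; the two values lie 0.4 kcal/mol apart, inside the margin.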